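`C/[C:1](=[N:3]\C1CC1)[N-:8][N+:2]#[C:5]c1cccc(Cl)c1`

Three groups mark out the reacting atoms of the drawn reactant. C1 carries a methyl group and is double-bonded to N3, which carries a cyclopropyl group. C1 is also bonded to N8, which bears the formal negative charge. N8 is bonded to N2, which bears the formal positive charge and is triple-bonded to C5. C5 carries a chlorophenyl group, with the chlorine meta to the point of attachment. N3 and C5 stand at the two ends of an open chain of five atoms.

The reaction as drawn is `C/[C:1](=[N:3]\C1CC1)[N-:8][N+:2]#[C:5]c1cccc(Cl)c1>>C[c:1]1[n:3](C2CC2)[c:5](-c2cccc(Cl)c2)[n:2][n:8]1`. As drawn, from left to right, this step is a ring closure of an N-imidoyl nitrile imine to a 4H-1,2,4-triazole. The bond drawn as new is C5-N3. The product `Cc1nnc(-c2cccc(Cl)c2)n1C1CC1` holds a five-membered ring of two carbon and three nitrogen atoms and carries no formal charge. In that ring, the cyclopropyl group stands on the nitrogen between the carbon bearing the methyl group and the carbon bearing the chlorophenyl group.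

The saddle point and the minima on both sides were optimised at B3LYP-D3(BJ)/def2-SVP, and every other level discussed in this case is a single point on those structures. How high is the barrier at the geometry's own level? What does going to each of the other levels do to that number? And how far apart do the reaction energies lie? The discussion concerns this one saddle point and passes no verdict among the levels. The setting, unless another is named: electronic energy, B3LYP-D3(BJ)/def2-SVP, the gas phase, with a barrier measured from the reactant at its lowest located minimum.

Begin with B3LYP/def2-SVP, which keeps the basis set of the geometry's own level: from B3LYP-D3(BJ)/def2-SVP to B3LYP/def2-SVP//B3LYP-D3(BJ)/def2-SVP the barrier, counted from the reactant at its lowest located minimum, rises by 2.8 kcal/mol; both barriers are in electronic energy in the gas phase. The basis set differs as well at B3LYP/6-31G(d): from B3LYP-D3(BJ)/def2-SVP to B3LYP/6-31G(d)//B3LYP-D3(BJ)/def2-SVP the barrier, counted from the reactant at its lowest located minimum, rises by 1.4 kcal/mol; both barriers are in electronic energy in the gas phase. The level B3LYP-D3(BJ)/def2-TZVP exchanges the basis set alone: from B3LYP-D3(BJ)/def2-SVP to B3LYP-D3(BJ)/def2-TZVP//B3LYP-D3(BJ)/def2-SVP the barrier, counted from the reactant at its lowest located minimum, moves by 0.0 kcal/mol: the two values count as about the same; both barriers are in electronic energy in the gas phase. Two further functionals remain. The level ωB97X-D/def2-SVP keeps the basis set of the geometry's own level: from B3LYP-D3(BJ)/def2-SVP to ωB97X-D/def2-SVP//B3LYP-D3(BJ)/def2-SVP the barrier, counted from the reactant at its lowest located minimum, moves by 0.1 kcal/mol: the two values count as about the same; both barriers are in electronic energy in the gas phase. The level ωB97M-V/def2-TZVP differs in both functional and basis set: from B3LYP-D3(BJ)/def2-SVP to ωB97M-V/def2-TZVP//B3LYP-D3(BJ)/def2-SVP the barrier, counted from the reactant at its lowest located minimum, moves by 0.8 kcal/mol: the two values count as about the same; both barriers are in electronic energy in the gas phase.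

The barriers themselves can now be set down in the same order. The ring closure faces a 4.8 kcal/mol barrier in electronic energy above the reactant at its lowest located minimum at B3LYP-D3(BJ)/def2-SVP in the gas phase. Next in the sequence stands a 7.6 kcal/mol barrier in electronic energy above the reactant at its lowest located minimum at B3LYP/def2-SVP//B3LYP-D3(BJ)/def2-SVP in the gas phase. The calculation then returns a 6.2 kcal/mol barrier in electronic energy above the reactant at its lowest located minimum at B3LYP/6-31G(d)//B3LYP-D3(BJ)/def2-SVP in the gas phase. The third of the other levels brings a 4.8 kcal/mol barrier in electronic energy above the reactant at its lowest located minimum at B3LYP-D3(BJ)/def2-TZVP//B3LYP-D3(BJ)/def2-SVP in the gas phase. With the two further functionals comes a 4.9 kcal/mol barrier in electronic energy above the reactant at its lowest located minimum at ωB97X-D/def2-SVP//B3LYP-D3(BJ)/def2-SVP in the gas phase. The sequence closes with a 4.0 kcal/mol barrier in electronic energy above the reactant at its lowest located minimum at ωB97M-V/def2-TZVP//B3LYP-D3(BJ)/def2-SVP in the gas phase.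

Now the reaction energies, level by level in the same sequence. The closure to the triazole carries a -53.8 kcal/mol reaction energy in electronic energy between the reactant and the product, each at its lowest located minimum at B3LYP-D3(BJ)/def2-SVP in the gas phase. Next stands a -48.9 kcal/mol reaction energy in electronic energy between the reactant and the product, each at its lowest located minimum at B3LYP/def2-SVP//B3LYP-D3(BJ)/def2-SVP in the gas phase. The calculation continues with a -51.7 kcal/mol reaction energy in electronic energy between the reactant and the product, each at its lowest located minimum at B3LYP/6-31G(d)//B3LYP-D3(BJ)/def2-SVP in the gas phase. Then comes a -52.5 kcal/mol reaction energy in electronic energy between the reactant and the product, each at its lowest located minimum at B3LYP-D3(BJ)/def2-TZVP//B3LYP-D3(BJ)/def2-SVP in the gas phase. The two further functionals open with a -62.8 kcal/mol reaction energy in electronic energy between the reactant and the product, each at its lowest located minimum at ωB97X-D/def2-SVP//B3LYP-D3(BJ)/def2-SVP in the gas phase. The last entry is a -63.2 kcal/mol reaction energy in electronic energy between the reactant and the product, each at its lowest located minimum at ωB97M-V/def2-TZVP//B3LYP-D3(BJ)/def2-SVP in the gas phase.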